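`N[C:6](=O)[OH:4].CO[CH2:9]C`

Start with the ring of four reacting atoms at the saddle point: C9, H9, O4 and C6. Here is the reaction as drawn: `N[C:6](=O)[OH:4].CO[CH2:9]C>>CO[CH:9](C)[C:6](N)=O.[OH2:4]`. In this step, as in every member of its class, a carbon-carbon bond forms, a hydrogen-oxygen bond forms, a carbon-hydrogen bond breaks and a carbon-oxygen bond breaks; the members are steps that start from two molecules, all from a public data set and recomputed here. In the steps of one class the same bonds change and the same ones share an atom; the members have at most 10 non-hydrogen atoms. What are the two molecules you are looking at? The one on the left is carbamic acid. Its carbon, C6, carries an amino group, a carbonyl oxygen and the hydroxyl oxygen O4, and O4 has a hydrogen of its own. The one on the right is ethyl methyl ether. Its reacting carbon, C9, is the methylene carbon of the ethyl group. What does C9 bear? You can read off the ether oxygen, which carries the methoxy methyl group, then the methyl group that ends the ethyl chain, and two hydrogens, one of them H9. Now, which bonds change? On the ether, C9-H9 breaks. On the acid, C6-O4 breaks. The hydrogen H9 ends up on O4, where H9-O4 forms. The two carbons join, and C9-C6 forms. What do you have on the right of the arrow? One product is an amide, in which C6 bears the amino group, the carbonyl oxygen and C9, and C9 bears the methoxy group, the methyl group, one hydrogen and C6. The other is water, in which O4 bears the former H9 and its original hydrogen. Both barriers count from the separated molecules, at B3LYP-D3(BJ)/def2-SVP, with geometries and harmonic frequencies of that level, as ideal gases at 298.15 K and 1 atm each; in this class two molecules meet at the saddle point. A Gibbs free energy of activation adds to the electronic barrier the changes in zero-point energy, thermal enthalpy and, times minus the temperature, entropy. In electronic energy the barrier is 82.2 kcal/mol, in free energy 91.0 kcal/mol: this step's correction comes to +8.8 kcal/mol. +11.9 kcal/mol is the entropy term by itself: where two molecules moved and turned freely, one unit does so at the saddle point, and the rest has become vibration. The class is counted over 71 steps: their median correction is +8.2 kcal/mol, and four in five of them fall between +6.4 kcal/mol and +9.4 kcal/mol; the step told here lies inside that range. A margin of 1.8 kcal/mol around the electronic barrier plus 8.2 kcal/mol took in at least four in five of these steps: keep it for a further step. For this step the sum is 90.4 kcal/mol, the computed barrier 91.0 kcal/mol: a gap of 0.6 kcal/mol, inside the margin.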